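We have two bonds on the board in `CN(C)C(=O)[C:9]1=[CH:5][CH:6]=[CH:8][C@@H:1]1[SiH3:7]>>CN(C)C(=O)[C:9]1=[CH:1][C@@H:8]([SiH3:7])[CH:6]=[CH:5]1`: Si7-C8 forms and Si7-C1 breaks. Let us read the left-hand structure slowly. The ring has five carbons, and going round it we meet C1, C9, C5, C6 and C8, with C8 joined back to C1. C1 carries the silyl group and one hydrogen. C9 carries the dimethylamide group. Double bonds join C9 to C5 and C6 to C8.

Now the right-hand structure. The same five carbons form the ring, the dimethylamide group still stands on C9, and the silyl group now stands on C8, which is a ring neighbour of C1. The stereocentre stands at C1 on the left and at C8 on the right. The ring bonds have to change as well: C1-C9 rises to a double bond, C6-C5 rises to a double bond, C8-C6 drops to a single bond and C5-C9 drops to a single bond. If we count the double bonds in the ring, we find two on the left and two on the right, so the count stays the same and only their positions differ.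

The step drawn here, read from left to right, is a [1,5]-sigmatropic shift of a silyl group around a cyclopentadiene ring.

We have three things to ask of the path. Where does the transition state lie? Do Si7-C8 and Si7-C1 change together or one after the other? How high is the barrier? We leave these open for now and walk from the reactant end towards the product end.

Two conventions go on the board next. By bond order is meant the Wiberg bond order in the IAO basis. The level is B3LYP-D3(BJ)/def2-SVP in the gas phase and the energies are given in electronic energy, unless something else is named; a barrier is counted from the minimum at the reactant end of the path.

Our eye stays on Si7 and its two ring carbons, C1 and C8. 2% into the stretch of the path in which the bonds change, the electronic energy at B3LYP-D3(BJ)/def2-SVP in the gas phase stands at 3.4 kcal/mol above the minimum at the reactant end of the path; Si7-C8 is 2.59 Å long (bond order 0.07), Si7-C1 is 1.95 Å long (0.76).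

Next we walk on to the top of the energy profile. Where on the path does that top lie? The transition state lies at 45% of the stretch of the path in which the bonds change, and judged by how far the bond changes have come, the transition state is central. There we look again at the two distances from Si7, to C8 and to C1. 45% into the stretch of the path in which the bonds change, the electronic energy at B3LYP-D3(BJ)/def2-SVP in the gas phase stands at 15.3 kcal/mol above the minimum at the reactant end of the path; Si7-C8 is 2.15 Å long (bond order 0.44), Si7-C1 is 2.17 Å long (0.39).

The point at 45% of that stretch is not the path's end: its energy stands 11.3 kcal/mol above the minimum at the product end of the path. The calculation gives a 4.0 kcal/mol reaction energy in electronic energy between the minima at the two ends of the path at B3LYP-D3(BJ)/def2-SVP in the gas phase.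

Do Si7-C8 and Si7-C1 change together or one after the other? Si7-C8 is half changed at 44% of the stretch of the path in which the bonds change, and Si7-C1 is half changed at 44% of that stretch. Along the path the bonds change in one stage.

That leaves the third question on the board: how high is the climb? The calculation finds a barrier in electronic energy above the minimum at the reactant end of the path at B3LYP-D3(BJ)/def2-SVP in the gas phase that comes to 15.3 kcal/mol. Right beside that we write a barrier in electronic energy above the minimum at the reactant end of the path at ωB97M-V/def2-TZVP//B3LYP-D3(BJ)/def2-SVP in the gas phase that comes to 12.9 kcal/mol.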